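Two bonds have to be made in `C[Si](C)(C)[C:10](=[O:3])[CH:5]=[C:6]=[O:8].[CH:4]#[CH:9]>>C[Si](C)(C)[c:10]1[o:3][cH:4][cH:9][c:6](=[O:8])[cH:5]1`: O3-C4 and C6-C9. No bond has to be broken outright. O3 starts as the oxygen double-bonded to C10, C4 and C9 are the two carbons of the triple bond in `[CH:4]#[CH:9]`, and C6 starts double-bonded to both C5 and O8. One end of the triple bond therefore goes to an oxygen and the other to a carbon. The chain O3, C10, C5, C6 is closed by C4 and C9. Along that chain the drawn order shifts: O3-C10 drops to a single bond, C10-C5 rises to a double bond and C5-C6 drops to a single bond, while in the alkyne C4-C9 drops from a triple to a double bond. The product `C[Si](C)(C)c1cc(=O)cco1` holds a six-membered ring with one oxygen in it, and every member of the series ends in a ring of that kind.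

What differs from member to member? The group on C10: trimethylsilyl in `C[Si](C)(C)[C:10](=[O:3])[CH:5]=[C:6]=[O:8]`, methyl in `C[C:10](=[O:3])[CH:5]=[C:6]=[O:8]`, 4-acetylphenyl in `CC(=O)c1ccc([C:10](=[O:3])[CH:5]=[C:6]=[O:8])cc1` and pentafluorophenyl in `[O:8]=[C:6]=[CH:5][C:10](=[O:3])c1c(F)c(F)c(F)c(F)c1F`. C10 is bonded to O3, an end of one new bond, and C5 links it to C6, an end of the other. C10 itself takes on no new neighbour, and the varied group sits on that carbon.

How do the members group as drawn? By the atom joined to C10 they fall into three sets. Silicon carries that bond in the trimethylsilyl member. A methyl carbon carries it in the methyl member. A carbon of a benzene ring carries it in the 4-acetylphenyl and pentafluorophenyl members. The 4-acetylphenyl ring bears its acetyl group opposite the bond to C10, and the pentafluorophenyl ring has fluorine on all five other ring carbons.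

Two questions stay open. How high is the barrier, and does the group on C10 move it? And which other quantity changes from member to member along with it?

The barrier comes next. Barriers are counted from the separated molecules; unless something else is named they are given in electronic energy, in the gas phase, at ωB97M-V/def2-TZVP//B3LYP-D3(BJ)/def2-SVP. Between the silicon group and the methyl group, the barrier in electronic energy above the separated molecules at ωB97M-V/def2-TZVP//B3LYP-D3(BJ)/def2-SVP in the gas phase for the trimethylsilyl member, 21.7 kcal/mol, is lower than that for the methyl member, 22.8 kcal/mol. Between the two groups with a benzene ring, the barrier in electronic energy above the separated molecules at ωB97M-V/def2-TZVP//B3LYP-D3(BJ)/def2-SVP in the gas phase for the 4-acetylphenyl member, 22.5 kcal/mol, and that for the pentafluorophenyl member, 21.7 kcal/mol, are about the same. The spread comes to a range of 1.1 kcal/mol between the lowest and the highest value of the barrier in electronic energy above the separated molecules at ωB97M-V/def2-TZVP//B3LYP-D3(BJ)/def2-SVP in the gas phase in the series.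

Does the energy of the whole reaction change from member to member as well? All four members end in the same ring, with the group on C10 as the one difference. In rising order of the reaction energy in electronic energy between the separate, relaxed molecules of the two sides at ωB97M-V/def2-TZVP//B3LYP-D3(BJ)/def2-SVP in the gas phase: the trimethylsilyl member, -62.5 kcal/mol; the methyl member, -58.1 kcal/mol, and the pentafluorophenyl member, -57.7 kcal/mol, and the 4-acetylphenyl member, -57.1 kcal/mol, about the same.

How close have the reacting ends come at the saddle point? Two distances answer this, one for each new bond, the one at the oxygen and the one at the carbon. For C6-C9, in rising order of the length of C6-C9 at the transition state: the pentafluorophenyl member, 2.07 Å, and the 4-acetylphenyl member, 2.08 Å, about the same; the methyl member, 2.12 Å, and the trimethylsilyl member, 2.14 Å, about the same. The optimised structures of the two members without a benzene ring are the next place to look. They have O3-C4 at 2.17 Å at the transition state of the trimethylsilyl member and O3-C4 at 2.18 Å at the transition state of the methyl member. The two members with a benzene ring have O3-C4 at 2.18 Å at the transition state of the 4-acetylphenyl member and O3-C4 at 2.19 Å at the transition state of the pentafluorophenyl member.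

How far have the two bonds come by then, in terms of bond order? Bond orders are Wiberg bond orders in the IAO basis, at B3LYP-D3(BJ)/def2-SVP. Counted that way, on average the two forming bonds stand at 22% of their change in bond order at the transition state of the trimethylsilyl member, and on average the two forming bonds stand at 23% of their change in bond order at the transition state of the methyl member. For the members with a benzene ring, on average the two forming bonds stand at 24% of their change in bond order at the transition state of the 4-acetylphenyl member, and on average the two forming bonds stand at 24% of their change in bond order at the transition state of the pentafluorophenyl member. As for the place on the path, the transition state is early in all four members.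

How evenly do the two forming bonds change? The calculation has a synchronicity of 0.77 at the transition state of the trimethylsilyl member and a synchronicity of 0.73 at the transition state of the methyl member. The members with a benzene ring come out with a synchronicity of 0.69 at the transition state of the 4-acetylphenyl member and a synchronicity of 0.68 at the transition state of the pentafluorophenyl member.

Which of the two bonds has come further in the pentafluorophenyl member? At the transition state of the pentafluorophenyl member, O3-C4 is less advanced than C6-C9.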